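Start with the ether as drawn, `C/[CH:11]=[CH:3]/[CH2:1][O:9][c:5]1[cH:6][cH:13][c:10](C(F)F)[cH:4][cH:2]1`. O9 links the ring carbon C5 to the methylene C1, and C1 leads over C3 to the alkene carbon C11, which carries a methyl group. C6 is the ring carbon next to C5 and still bears its hydrogen. The difluoromethyl group sits on C10, across the ring from C5. In this step O9-C1 breaks and C6-C11 forms, and the product `C[C@H:11]([CH:3]=[CH2:1])[C@H:6]1[C:5](=[O:9])[CH:2]=[CH:4][C:10](C(F)F)=[CH:13]1` is drawn with a carbonyl group at C5 and two stereocentres, C6 and C11. The saddle point has a chair shape.

A forecaster who saw only the structures reasoned that the ring would give up its sextet in this very step. It reasoned that the new carbonyl group would repay that loss only in part. The methyl group on C11 and the difluoromethyl group on C10 were each expected to add a little to the climb. The forecaster concluded that the climb should be an ordinary one for this type of shift. It expected the reaction energy to lie close to zero on the positive side, because the cost in the ring was thought to cancel roughly against the gain from the new bonds.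

Now a convention is needed: unless something else is named, an energy here is an electronic energy at ωB97M-V/def2-TZVP on geometries from B3LYP-D3(BJ)/def2-SVP in the gas phase, and a barrier is counted from the reactant at its lowest located minimum. For the height of the saddle point the calculation finds a barrier of 39.9 kcal/mol in electronic energy above the reactant at its lowest located minimum at ωB97M-V/def2-TZVP//B3LYP-D3(BJ)/def2-SVP in the gas phase. On the height, the blind forecast of 33.0 kcal/mol for the barrier in electronic energy above the reactant at its lowest located minimum at ωB97M-V/def2-TZVP//B3LYP-D3(BJ)/def2-SVP in the gas phase was 6.9 kcal/mol too low. The dienone comes out with a reaction energy of 11.2 kcal/mol in electronic energy between the separate, relaxed molecules of the two sides at ωB97M-V/def2-TZVP//B3LYP-D3(BJ)/def2-SVP in the gas phase. The blind forecast of 2.0 kcal/mol for the reaction energy in electronic energy between the separate, relaxed molecules of the two sides at ωB97M-V/def2-TZVP//B3LYP-D3(BJ)/def2-SVP in the gas phase was 9.2 kcal/mol too low.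

That same saddle point can be quoted in other kinds of energy. With the vibrations at rest counted in, going from electronic energy to electronic energy with zero-point energy at B3LYP-D3(BJ)/def2-SVP in the gas phase lowers the barrier, counted from the reactant at its lowest located minimum, by 1.6 kcal/mol. Next, going from electronic energy to enthalpy at B3LYP-D3(BJ)/def2-SVP in the gas phase lowers the barrier, counted from the reactant at its lowest located minimum, by 1.9 kcal/mol. The harmonic free energy comes as a barrier of 39.3 kcal/mol in free energy (harmonic, 1 atm) above the reactant at its lowest located minimum at ωB97M-V/def2-TZVP//B3LYP-D3(BJ)/def2-SVP in the gas phase. Grimme's treatment of low modes places each vibration's entropy between that of a harmonic oscillator and that of a free rotor, closer to the rotor the softer the vibration, while zero-point energy and enthalpy stay harmonic. Treated this way, the step has a barrier of 39.0 kcal/mol in free energy (low modes after Grimme, 1 atm) above the reactant at its lowest located minimum at ωB97M-V/def2-TZVP//B3LYP-D3(BJ)/def2-SVP in the gas phase. At the other standard state it is a barrier of 39.0 kcal/mol in free energy (low modes after Grimme, 1 M) above the reactant at its lowest located minimum at ωB97M-V/def2-TZVP//B3LYP-D3(BJ)/def2-SVP in the gas phase.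

Last comes the choice of level: keeping the structures of the saddle point and of the minima on both sides as B3LYP-D3(BJ)/def2-SVP gave them, the barrier in electronic energy above the reactant at its lowest located minimum in the gas phase is 34.1 kcal/mol at B3LYP-D3(BJ)/def2-SVP, 42.2 kcal/mol at M06-2X/6-31G(d), 39.9 kcal/mol at ωB97X-D/def2-TZVP and 39.9 kcal/mol at ωB97M-V/def2-TZVP. Against the level of the geometry, in electronic energy in the gas phase, the change from B3LYP-D3(BJ)/def2-SVP to M06-2X/6-31G(d)//B3LYP-D3(BJ)/def2-SVP raises the barrier, counted from the reactant at its lowest located minimum, by 8.1 kcal/mol. Likewise, in electronic energy in the gas phase, the change from B3LYP-D3(BJ)/def2-SVP to ωB97X-D/def2-TZVP//B3LYP-D3(BJ)/def2-SVP raises the barrier, counted from the reactant at its lowest located minimum, by 5.9 kcal/mol.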